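Start with what sits next to the metal, and keep the step in view: `[Rh+2:5]<-1<-2<-3<-4(<-[n:3]5c([nH]c(O)c6-c5nnn6)-c5[cH:4]cncc5)([O:2]C(=[O:1])C(C)(C)C)<-[cH]5[cH]4[cH]3[cH-]1[cH]25>>[Rh+2:5]<-1<-2<-3<-4<-5([c:4]6cnccc6-c6[nH]c(c7nnnc-7[n:3]16)O)(<-[cH]1[cH]2[cH]5[cH-]4[cH]31)<-[O:2]=C(C(C)(C)C)[OH:1]` At the start Rh5 holds cyclopentadienyl and pivalate. The ring nitrogen N3 sits on Rh5 as well. It lies in a fused pair of rings, and the carbon next to N3 bears the pyridine ring that carries C4 and H4. It is not drawn, but at the start C4 is in contact with Rh5. An arrow shows a ligand atom that lends electrons to the metal, and arrows from neighbouring carbons stand for one side-on hold. Now the change itself, worth pinning down before any numbers. In the drawing Rh5-C4 and H4-O1 form while C4-H4 breaks. As drawn, the step is a metalation of an aromatic carbon by rhodium, with the proton passed to a bound carboxylate. The whole holds a single positive charge overall, and the counterion was left out. Opening the carboxylate chelate comes before this step and is not in the barrier. Both energies and geometries come from the neural network potential OrbMol v2.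

The forecaster was given the structures, the kind of step and a remark on the starting form, and no number. It took the cationic half-sandwich rhodium, held by N3 and by pivalate through O2 only, to leave O1 free and pointing toward H4, and it reasoned that with C4 already touching Rh5 much of the cost of turning the aryl ring and opening a site had been paid, leaving a short concerted proton shift through a closed ring of atoms. It judged the bare cyclopentadienyl ring less electron-rich than a fully methylated one, which kept the metal electrophilic and the site open, while the electron-poor pyridine ring made C4-H4 more acidic and the pivalate served as a competent internal base. From this it foresaw a modest barrier, with perhaps a little added by strain in the metallacycle from the fused heterocycle. For the product it weighed the lost anionic carboxylate bond against the new aryl bond and the new O1-H4 bond, and it called the step about thermoneutral and slightly downhill. It pictured a fairly central saddle point, somewhat late in metal-carbon contact, with Rh5-C4 nearly formed, C4-H4 clearly stretched and H4 shared about evenly between C4 and O1.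

Now the calculation, starting with the proton. C4-H4 moves from 1.09 Å at the outset to 1.26 Å at the top. The guess of 1.34 Å for C4-H4 in the transition state ended up 0.08 Å too long. H4-O1 goes from 1.43 Å at the top to 0.98 Å at the finish. The angle C4-H4-O1 is 158° at the top. Then the metal side. Rh5-C4 is 2.25 Å at the top, against 2.57 Å at the outset and 2.04 Å at the finish. The guess for Rh5-C4 in the transition structure, 2.16 Å, ended up 0.09 Å too short. At the top Rh5-N3 stands at 2.09 Å; it is 2.08 Å at the outset and 2.08 Å at the finish. At the outset Rh5-O2 is 2.02 Å, at the top 2.05 Å, at the finish 2.13 Å. The angle N3-Rh5-C4 is 76° at the top and 78° at the finish. The angle O2-Rh5-C4 measures 101° at the top.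

Energies next. OrbMol v2 imitates ωB97M-V/def2-TZVPD; a small network taught at this level on similar steps corrected its electronic energies. Zero-point energy is left out of the electronic energies, and a hydrogen moves in this step. Counting starts at the starting form, with gas-phase electronic energy. The path needs a climb of 4.6 kcal/mol to the saddle point. The path was traced from one starting conformer. On the barrier the forecaster named 11.0 kcal/mol, which is 6.4 kcal/mol too high. Add to that 23.7 kcal/mol for the reverse step. The second minimum sits 19.1 kcal/mol below the first. The guess for end minus start, -2.0 kcal/mol, came out 17.1 kcal/mol too high.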